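On seeing `[H]/N=[CH:3]/[C:8](C)(C)[N:7]=[O:1]` next to `[H]/N=[CH:3]/[N+:7]([O-:1])=[C:8](C)C`, the forecaster thought of a shift of a carbon group from one atom to its neighbour. The drawn structures say this much. The imine carbon C3 is attached to the carbon C8, which also carries two methyl groups and the nitroso nitrogen N7. In the product C3 is attached to N7. The bond C8-C3 breaks and the bond C3-N7 forms. C8-N7 rises to a double bond, N7-O1 drops to a single bond, and the formal charges appear as plus on N7 and minus on O1. With labels, the step is `[H]/N=[CH:3]/[C:8](C)(C)[N:7]=[O:1]>>[H]/N=[CH:3]/[N+:7]([O-:1])=[C:8](C)C`.

The forecaster pictured the migrating carbon as a bridge over the bond between C8 and N7, partly bonded to both ends. It reasoned that the two methyl groups would ease the loosening of the old bond. It reasoned also that an imine carbon should travel more easily than a saturated one. Against that, the forecaster argued that a purely thermal shift with no acid or base to help would demand a thorough rearrangement of the nitroso unit, so the barrier was expected to be high yet still attainable. The forecaster judged that a bridge with the carbon about equally distant from both ends should count as a central transition state. For the distances, the forecaster expected both partial bonds of the bridge to be stretched, and it expected the new bond to nitrogen to be slightly the shorter of the two since nitrogen is the smaller atom.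

Now to the optimised structures. At the saddle point C3, C8 and N7 make up a three-membered ring, with O1 outside it. The bond to be given up starts with C8-C3 measuring 1.52 Å at the reactant end of the path, and the bridge has C8-C3 measuring 1.92 Å at the transition state. On this distance, the forecast of 2.00 Å for C8-C3 came out 0.08 Å too long, which counts as a hit. The new bond to nitrogen appears in the same structure with C3-N7 measuring 1.71 Å, on its way to C3-N7 measuring 1.45 Å at the product end of the path. The blind forecast of 1.95 Å for C3-N7 at the transition state came out 0.24 Å too long.

How far has each bond come at that point? A word on terms is needed here: by bond order is meant the Wiberg bond order in the IAO basis, by charge the IAO charge, at B3LYP-D3(BJ)/def2-SVP. The bridge carries a bond order of 0.55 for C3-N7 at the transition state and a bond order of 0.42 for C8-C3. The two bonds that only change their order stand at a bond order of 1.18 for C8-N7 and a bond order of 1.44 for N7-O1. Counted as progress, C3-N7 has covered 57% of the way to its product bond order, and C8-C3 has covered 56% of the way to its product bond order. The computed path adds that the path has a single stage. As for where the saddle point lies along the way, the blind forecast that the transition state would be central holds: the transition state is central.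

That leaves the height of the climb. For the energies, the level is ωB97M-V/def2-TZVP//B3LYP-D3(BJ)/def2-SVP in the gas phase and the energies are given in electronic energy, unless something else is named; a barrier is counted from the minimum at the reactant end of the path. The two ends of the path are separated by a reaction energy of -3.4 kcal/mol in electronic energy between the minima at the two ends of the path at ωB97M-V/def2-TZVP//B3LYP-D3(BJ)/def2-SVP in the gas phase. Two other functionals were tried on the same geometries. One returns a barrier of 37.6 kcal/mol in electronic energy above the minimum at the reactant end of the path at B3LYP-D3(BJ)/def2-SVP in the gas phase. The other returns a barrier of 40.0 kcal/mol in electronic energy above the minimum at the reactant end of the path at M06-2X/def2-TZVP//B3LYP-D3(BJ)/def2-SVP in the gas phase. The reference calculation comes out with a barrier of 41.5 kcal/mol in electronic energy above the minimum at the reactant end of the path at ωB97M-V/def2-TZVP//B3LYP-D3(BJ)/def2-SVP in the gas phase. Set against this figure, the blind forecast of 36.0 kcal/mol for the barrier in electronic energy above the minimum at the reactant end of the path at ωB97M-V/def2-TZVP//B3LYP-D3(BJ)/def2-SVP in the gas phase came out 5.5 kcal/mol too low.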